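Can you walk me through what changes when nitrous oxide meets this alkyne, and how its reaction energy is corrected?

Start with the drawing, `[N-:6]=[N+:5]=[O:1].COC(=O)[C:9]#[C:2]C(F)(F)F>>COC(=O)[c:9]1[o:1][n:5][n:6][c:2]1C(F)(F)F`, where an ester group sits on C9 and a trifluoromethyl group on C2, the two carbons of the triple bond. As drawn, from left to right, this step is a 1,3-dipolar cycloaddition of nitrous oxide to an alkyne.

The left side holds two separate molecules. Nitrous oxide, `[N-:6]=[N+:5]=[O:1]`, is an open chain of three atoms with N5 in the middle; it is drawn with a formal negative charge on N6 and a formal positive charge on N5, and O1 at the other end has none. The alkyne is `COC(=O)[C:9]#[C:2]C(F)(F)F`. The right side holds one molecule, `COC(=O)[c:9]1[o:1][n:5][n:6][c:2]1C(F)(F)F`, a five-membered ring of one oxygen, two nitrogens and two carbons, drawn with no formal charges. Two bonds form: O1-C9 joins the oxygen end of the chain to the carbon with the ester group, and N6-C2 joins the nitrogen end to the carbon with the trifluoromethyl group. No bond breaks as drawn. C9-C2, a triple bond on the left, is a ring bond on the right, and O1-N5 and N5-N6, both drawn double on the left, are ring bonds as well.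

In this class two molecules become one; everything here is at B3LYP-D3(BJ)/def2-SVP in the gas phase, the geometries and harmonic frequencies too; a reaction energy here is the product side's energy less the reactant side's, taken between the separate, relaxed molecules of the two sides. For this step the calculation gives a reaction energy of -45.6 kcal/mol in electronic energy and of -42.6 kcal/mol with zero-point energy: its correction is +3.0 kcal/mol. The correction is a change in zero-point energy, the energy that every vibration keeps even at absolute zero: where two molecules join, part of their translation and rotation turns into new vibrations, which add to the product side's zero-point energy. Class aside, over 22,029 computed steps in which two molecules become one, none larger than 28 non-hydrogen atoms, the median of the corrections is +4.5 kcal/mol and four in five fall between +3.4 kcal/mol and +5.6 kcal/mol; for a similar step of a class not counted here: add 4.5 kcal/mol to its electronic reaction energy; margin 1.1 kcal/mol. That margin comes from the classes counted, most of them cycloadditions, and holds less often outside them. In this class by itself 56 steps are counted: a median correction of +3.5 kcal/mol, with four in five from +3.2 kcal/mol to +3.9 kcal/mol; the step told here stands under that range. The reaction energy with zero-point energy of a further step of this class is estimated by its electronic reaction energy plus 3.5 kcal/mol, the margin being 0.4 kcal/mol, that range's farthest reach from its median; a margin here is on the correction alone, not on the reaction energy's own accuracy. For this step the count of molecules alone leads to -41.1 kcal/mol, the calculation to -42.6 kcal/mol: a gap of 1.5 kcal/mol, outside the count's margin of 1.1 kcal/mol. Worked with the class's median, -45.6 kcal/mol plus 3.5 kcal/mol comes to -42.1 kcal/mol, 0.5 kcal/mol from the computed -42.6 kcal/mol, outside the class's margin of 0.4 kcal/mol; of the two the class's rule lands nearer.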